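The case is drawn as `CC[N+:4]([BH-:5](C)C)=[C:8](C)C>>CC[N:4]([B:5](C)C)[CH:8](C)C`. On the left, B5 carries two methyl groups and H5 and is bonded to N4. N4 also carries an ethyl group and is doubly bonded to C8, which bears two methyl groups. The left side has a formal plus charge on N4 and a formal minus charge on B5; the right side has no formal charges. On the right, the former H5 stands on C8, while B5 keeps its two methyl groups and its bond to N4. Read against each other, the two sides say that H5-C8 forms and B5-H5 breaks, and C8-N4 drops to a single bond.

As drawn, from left to right, this step is a hydride shift from boron to carbon in the Lewis adduct of a borane and an imine. The step starts from the Lewis adduct of the borane and the imine, and the B-N bond stays; this calculation treats that adduct alone, in the gas phase.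

The saddle point and the minima on both sides were optimised at B3LYP-D3(BJ)/def2-SVP; the other two levels, B3LYP/6-31G(d) and M06-2X/def2-TZVP, are single points on those geometries. How high does the saddle point lie above the adduct? What does the reaction energy come to? And how far do these numbers differ from level to level? The discussion concerns this one saddle point and these levels alone, and which of them comes closest to the truth is left open.

Barriers are counted from the reactant at its lowest located minimum; unless something else is named they are given in electronic energy, in the gas phase, at B3LYP-D3(BJ)/def2-SVP. For the passage of H5 from B5 to C8, the calculation arrives at a barrier of 25.6 kcal/mol in electronic energy above the reactant at its lowest located minimum at B3LYP-D3(BJ)/def2-SVP in the gas phase. Beside it stands a reaction energy in electronic energy between the separate, relaxed molecules of the two sides at B3LYP-D3(BJ)/def2-SVP in the gas phase that comes to -29.6 kcal/mol.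

The first of the other two levels yields a barrier of 26.4 kcal/mol in electronic energy above the reactant at its lowest located minimum at B3LYP/6-31G(d)//B3LYP-D3(BJ)/def2-SVP in the gas phase. For the two sides of the step, the same single points give a reaction energy in electronic energy between the separate, relaxed molecules of the two sides at B3LYP/6-31G(d)//B3LYP-D3(BJ)/def2-SVP in the gas phase that comes to -29.0 kcal/mol. Going from B3LYP-D3(BJ)/def2-SVP to B3LYP/6-31G(d)//B3LYP-D3(BJ)/def2-SVP, in electronic energy in the gas phase, moves the barrier, counted from the reactant at its lowest located minimum, by 0.8 kcal/mol, which counts as about the same.

The remaining level yields a barrier of 26.0 kcal/mol in electronic energy above the reactant at its lowest located minimum at M06-2X/def2-TZVP//B3LYP-D3(BJ)/def2-SVP in the gas phase. Its single points on the two sides give a reaction energy in electronic energy between the separate, relaxed molecules of the two sides at M06-2X/def2-TZVP//B3LYP-D3(BJ)/def2-SVP in the gas phase that comes to -29.8 kcal/mol. Going from B3LYP-D3(BJ)/def2-SVP to M06-2X/def2-TZVP//B3LYP-D3(BJ)/def2-SVP, in electronic energy in the gas phase, moves the barrier, counted from the reactant at its lowest located minimum, by 0.4 kcal/mol, which counts as about the same.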